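Which bonds change when this ylide meets this alkyne, and what barrier does the calculation give for the step?

Start from the drawing: `C/[N+:2]([CH2-:7])=[CH:5]/C#N.CC[C:3]#[CH:4]>>CC[C:3]1=[CH:4][C@H:5](C#N)[N:2](C)[CH2:7]1`.

As drawn, from left to right, this step is a 1,3-dipolar cycloaddition of an azomethine ylide to an alkyne.

In the azomethine ylide, N2 carries a formal positive charge and a methyl group, and it is bonded to both carbons that react. C7 is a methylene end with a formal negative charge, joined to N2 by a single bond. C5 is joined to N2 by a double bond and bears one hydrogen and the cyano group. The alkyne is terminal: C4 bears its hydrogen, C3 bears the ethyl group, and a triple bond joins the two. Two bonds form: C5-C4 joins the cyano-bearing carbon to the terminal carbon of the alkyne, and C7-C3 joins the methylene end to the ethyl-bearing carbon. C4-C3 is a triple bond in the alkyne and a double bond in the product. The carbon-nitrogen double bond of the ylide is a single bond in the product, where N2 and C7 carry no formal charge. The product is a five-membered ring, and C5 is a stereocentre in it, drawn with one configuration.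

Barriers are told in electronic energy, at B3LYP-D3(BJ)/def2-SVP; every barrier is taken from the separated molecules; nothing was optimised in a solvent model: the gas-phase geometries are kept, and the energy in such a model is computed on them as they are.

For this step the calculation gives a barrier of 2.5 kcal/mol in the gas phase and of 5.4 kcal/mol in a conductor-like polarizable continuum model of acetonitrile; the shift with the change of medium is +2.9 kcal/mol.

With 142 steps of this class counted, this change of medium moves the barrier by +2.6 kcal/mol in the median; +1.8 kcal/mol to +3.2 kcal/mol covers eight of ten steps; this step is one of the counted; it lies within that span.

With a further step of the class in view, the estimate of the barrier in the conductor-like model of acetonitrile is the value in the gas phase plus 2.6 kcal/mol; the margin on that is 0.8 kcal/mol (so far does the span reach from its median); the margin is on the shift alone, not on how true the continuum model is.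

Taking this step as the case, 2.5 kcal/mol plus 2.6 kcal/mol is 5.1 kcal/mol; in the conductor-like model of acetonitrile the calculation finds 5.4 kcal/mol, and that leaves 0.3 kcal/mol, inside the margin; without the 2.6 kcal/mol of the rule the gap is 2.9 kcal/mol.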